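Notes on this step: `C(N[CH2:5]c1nnc(-c2ccccc2)o1)(=O)c1ccc([N+](=O)[O-])o1.c12C([N:4]([O:7])C(=O)c1cccc2)=O>>c1c(oc(c1)[N+]([O-])=O)C(=O)N[CH:5]c1oc(nn1)-c1ccccc1.O=C1[N:4](C(=O)c2c1cccc2)[OH:7]`.

At first sight the forecaster reasoned that the oxygen-centred phthalimide oxyl would take H5 from the methylene carbon C5 and leave a carbon radical there. The forecaster pictured C5 between the amide nitrogen and the electron-poor oxadiazole ring. It reasoned that the nitrogen lone pair would donate into the new radical and that the ring would delocalise it. The amide nitrogen should be a weaker donor than an amine nitrogen, because the carbonyl and the nitrofuran acyl group would drain its lone pair, but the stabilisation should be real. The forecaster expected the C5-H5 bond to be weaker than a benzylic one and weaker than the new oxygen-hydrogen bond, which would make the step mildly exothermic.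

The phthalimide oxyl should be strongly electrophilic, and the substrate should carry electron-withdrawing groups on both sides of C5. The forecaster reasoned that this polar mismatch would take away some charge-transfer help and would keep the barrier up. It expected radical delocalisation to be incomplete at the saddle point. Any binding of the amide nitrogen-hydrogen group to the partner's oxygens should be partly lost at the saddle point and should raise the barrier too.

For the geometry, the forecaster pictured a near-central transition state with a nearly linear transfer. It expected the C5-H5 bond to be stretched. It expected the forming H5-O7 bond to be the shorter of the two, since an oxygen-hydrogen bond would be naturally shorter.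

In kind, the step is a hydrogen atom transfer to the phthalimide N-oxyl radical.

Gas-phase electronic energy is meant, measured from the two partners' complex.

Both energies and geometries were obtained with OrbMol v2 (a neural network potential). The potential imitates ωB97M-V with def2-TZVPD. The electronic energies were corrected by a small network taught on related steps at the potential's target DFT level.

For the height of this step, the calculation returns a barrier that comes to 24.7 kcal/mol. One arrangement and conformer of the partners was followed, and a lower one may exist.

The blind guess of 12.0 kcal/mol for the barrier lies 12.7 kcal/mol under the calculated value.

On the oxyl itself, the computed structures have N4-O7 of length 1.25 Å at the start of the path, N4-O7 measuring 1.32 Å at the saddle point and N4-O7 measuring 1.36 Å at the path's end.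

At the oxygen that takes H5, the calculation shows H5-O7 of length 0.98 Å at the product end and H5-O7 measuring 1.27 Å in the transition structure.

The guess of 1.22 Å for H5-O7 is 0.05 Å shorter than the calculated value.

On the carbon side, the optimised geometries have C5-H5 of length 1.09 Å in the path's first minimum and C5-H5 measuring 1.29 Å in the transition state.

The forecast of 1.29 Å for C5-H5 is exactly the calculated value. Zero-point energy is left out of the electronic energies, and a hydrogen moves in this step. A hydrogen bond that is not drawn joins the former H5 to a ring nitrogen (two bonds from C5) at the end. The drawing leaves out a hydrogen bond from a hydrogen on nitrogen of the substrate that stays on its atom to O7, present at the start.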